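Fluorine and hydrogen sit on one carbon of each molecule and a doubly bonded oxygen on the other, as the reaction is drawn: `O=[C:4]=[CH:3]F.O=[C:6]=[CH:2]F>>O=[C:4]1[C@@H:3](F)[C:6](=O)[C@@H:2]1F`. The step drawn here, read from left to right, is a [2+2] cycloaddition of two ketenes to a cyclobutane-1,3-dione.

What are the two molecules? Both are the same species, fluoroketene, and the labels tell the two copies apart. In one copy, C3 carries fluorine and hydrogen and is doubly bonded to C4, and C4 carries the oxygen. In the other copy, C2 carries fluorine and hydrogen and is doubly bonded to C6, and C6 carries the oxygen. Each molecule thus has two double bonds that meet at one carbon, C4 or C6.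

Which bonds change? Two bonds form, and each joins the fluorine-bearing carbon of one molecule to the oxygen-bearing carbon of the other: C3-C6 is a new bond, and C4-C2 is a new bond. C3-C4 drops to a single bond, and C2-C6 drops to a single bond. No bond breaks as drawn. The carbon-oxygen double bonds at C4 and C6 stand on both sides of the arrow, and so do the carbon-fluorine bonds at C3 and C2.

What is new in the product? It holds a ring of four carbons, in which C4 and C6, each a carbonyl carbon, alternate with C3 and C2, each now a stereocentre bearing fluorine and hydrogen. The drawing gives a defined configuration at both of these centres.

Both barriers are electronic energies in the gas phase, counted from the separated molecules, on geometries from B3LYP-D3(BJ)/def2-SVP. This step's barrier is 4.7 kcal/mol at B3LYP-D3(BJ)/def2-SVP and 6.3 kcal/mol at B3LYP-D3(BJ)/def2-TZVP: it moves by +1.6 kcal/mol. Over 99 steps of the class, computed alike, that change has a median of +3.0 kcal/mol; its middle eight tenths run from +1.7 kcal/mol to +4.0 kcal/mol: this step lies under the lower end of that span. Add the class's median to a barrier at B3LYP-D3(BJ)/def2-SVP: in eight of ten or more of these steps the sum lay within 1.3 kcal/mol of the barrier at B3LYP-D3(BJ)/def2-TZVP; on a next step of the class allow for as much. On this step itself 4.7 kcal/mol with the median added gives 7.7 kcal/mol, 1.4 kcal/mol from the 6.3 kcal/mol at B3LYP-D3(BJ)/def2-TZVP: outside that allowance; without the median added the miss is 1.6 kcal/mol; this step is one of the 99 steps counted.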